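Take this step: `O=C(CC[C:1](c1cccs1)=[O:4])c1cccs1.[IrH+:3]1<-2<-3<-4<-5(<-[NH:7](C)CC[O:6]1)<-[cH]1[cH-]2[cH]5[cH]4[cH]31>>O=C(CC[C@@H:1](c1cccs1)[OH:4])c1cccs1.[Ir+:3]1<-2<-3<-4<-5([N:7](CC[O:6]1)C)<-[cH]1[cH]2[cH-]5[cH]4[cH]31`. As the drawing has it, C1-H3 and O4-H7 form, and Ir3-H3 and N7-H7 break. The step is the reduction of a carbonyl group by an iridium hydride and the amine bound beside it. At the start Ir3 carries cyclopentadienyl and an amino alkoxide. The origin of both geometries and energies is the neural network potential OrbMol v2.

Read the metal first. Ir3 carries the hydride H3, and its amine nitrogen N7 carries a methyl group, the proton H7 and a carbon chain running to O6, which sits on Ir3. The substrate is a diketone, with a thiophene ring on each carbonyl carbon and a chain of methylene groups between those carbons. The carbonyl at C1 is the one that reacts, and its partner at the far end of the chain stays as drawn. After the step, C1 carries a hydroxyl group, the former H3 and its thiophene ring, with the configuration shown in the drawing, and N7 remains on Ir3 without its hydrogen. The whole is neutral, as the charges drawn on the metal and on its ring cancel.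

The drawing leaves some questions open. Do the partners drift apart at either end of the step? At the start and at the end the two molecules form a single complex. How does the ketone sit against the metal? In the arrangement computed, the aromatic ring on C1 faces the ring ligand of Ir3. Do hydride and proton travel in a single motion, or does one go ahead? The hydride still bridges metal and carbon at the transition state, nearer to carbon, while the proton is on the move.

How far has each hydrogen travelled at the saddle point? Take the hydride first. In the reactant form Ir3-H3 is 1.58 Å, at the saddle point 1.91 Å. C1-H3 is 1.21 Å in the transition structure and 1.10 Å in the product form. At the transition state the angle Ir3-H3-C1 comes to 144°. Now the proton. In the reactant form N7-H7 is 1.02 Å, at the transition state 1.21 Å. At the saddle point the angle N7-H7-O4 comes to 166°. No length is given for O4-H7 at the saddle, where the method is less certain. O4-H7 is 0.97 Å in the product form.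

What happens to the carbonyl and to the ligand meanwhile? O4-C1 passes from 1.22 Å through 1.34 Å at the transition state to 1.42 Å. At the saddle point Ir3-N7 comes to 2.08 Å; it is 2.13 Å in the reactant form and 1.91 Å in the product form. Ir3-O6 passes from 2.06 Å through 2.00 Å at the saddle point to 1.99 Å.

What does the step cost? OrbMol v2 approximates ωB97M-V/def2-TZVPD, and a small network trained at this level on like steps corrected the electronic energies. The electronic energies hold no zero-point energy, and a hydrogen moves in this step. Barriers count from the starting minimum, in gas-phase electronic energy. On its way to the alcohol, the system has to climb over a saddle point 23.8 kcal/mol above the start. Just one starting conformer and arrangement of the partners was followed. Counted from the start, the final form is 6.2 kcal/mol higher.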